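What happens in this step, how high is its barrier, and what should I allow for on the next step of its kind?

Let us begin with the groups on and next to the reacting atoms, reading them off the drawing: `[CH:9]#[N+:6][NH-:1].COB(OC)/[CH:2]=[CH:4]/C>>COB(OC)[C@@H:2]1[NH:1][N:6]=[CH:9][C@H:4]1C`. As drawn, from left to right, this step is a 1,3-dipolar cycloaddition of a nitrile imine to an alkene.

Take the nitrile imine `[CH:9]#[N+:6][NH-:1]` atom by atom. It is a chain of three heavy atoms with only hydrogen as a substituent. C9 is the carbon end: it carries one hydrogen and is joined to N6 by a triple bond. N6 is the middle atom, bears the formal positive charge and carries no hydrogen. N1 is the nitrogen end, bears the formal negative charge and carries one hydrogen.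

Now the alkene `COB(OC)/[CH:2]=[CH:4]/C`. Its double bond runs between C2 and C4, and the two groups on it are drawn trans. C2 carries one hydrogen and the dimethoxyboryl group: the atom next to C2 is boron, and that boron holds two methoxy groups. C4 carries one hydrogen and a methyl group.

Now match the ends. The carbon end of the chain meets the methyl-bearing carbon: C9-C4 is a new bond. The nitrogen end meets the boron-bearing carbon: N1-C2 is a new bond. C4-C2 drops to a single bond, and C9-N6, a triple bond in the nitrile imine, is a double bond in the product.

The product `COB(OC)[C@@H:2]1[NH:1][N:6]=[CH:9][C@H:4]1C` is a five-membered ring of C2, N1, N6, C9 and C4 and carries no formal charges. C2 now bears N1 beside its boron group, C4 bears C9 beside its methyl group, and N1 keeps its hydrogen in the ring.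

Electronic energies in the gas phase, barriers from the complex of the two partners; both levels on geometries from B3LYP-D3(BJ)/def2-SVP. Counted from the separated molecules this step's barrier at B3LYP-D3(BJ)/def2-SVP is 1.2 kcal/mol: the two first bind to a complex 8.8 kcal/mol below them, and it is from that complex that the climb to the saddle point starts; so the barriers here count from it. One caution: in a basis of this size each partner borrows the other's basis functions once the two are close, which lowers the complex and the transition state by a few kcal/mol against the separated molecules (basis-set superposition). +0.5 kcal/mol: by so much this step's barrier moves from B3LYP-D3(BJ)/def2-SVP, 10.0 kcal/mol, to B3LYP-D3(BJ)/def2-TZVP, 10.5 kcal/mol. Eight of ten of the 285 steps of its class computed alike show a move between +0.1 kcal/mol and +1.5 kcal/mol, with a median of +0.7 kcal/mol: this step lies inside that span. A next step of this class computed alike: its barrier at B3LYP-D3(BJ)/def2-SVP plus the class's median, give or take 0.8 kcal/mol, is what to expect at B3LYP-D3(BJ)/def2-TZVP: it held in eight of ten or more of these steps. On this step itself 10.0 kcal/mol with the median added gives 10.7 kcal/mol, 0.2 kcal/mol from the 10.5 kcal/mol at B3LYP-D3(BJ)/def2-TZVP: within that allowance; with nothing added the two barriers lie 0.5 kcal/mol apart; this step is itself among the 285 steps counted.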